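At the reactant end of the path, before any bond has started to change, the whole system is one neutral molecule, and the step as drawn is `COC(=O)c1cc[c:7](-[c:9]2[n:5][o:6][c:8](=O)[o:2]2)cc1>>COC(=O)c1cc[c:7]([N:5]=[C:9]=[O:2])cc1.O=[C:8]=[O:6]`. The step drawn here, read from left to right, is a loss of carbon dioxide from a dioxazolone to an isocyanate (the Lossen type). The reactant `COC(=O)c1cc[c:7](-[c:9]2[n:5][o:6][c:8](=O)[o:2]2)cc1` holds two rings joined by one carbon-carbon single bond, C7-C9. One is a benzene ring, and C7 is the ring carbon that carries the other ring. The two neighbours of C7 in the benzene ring each carry a hydrogen, and the carbon opposite C7 carries the methyl ester group. The other ring is five-membered, with C9, N5, O6, C8 and O2 in that order around it. C9 is bonded to C7, to N5 by a double bond and to O2 by a single bond. N5 and O6 are joined by a single bond, and neither carries a further group. C8 stands between O6 and O2 and carries an unlabelled carbonyl oxygen outside the ring.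

Set against the product side, this structure requires one bond to form and three to break. C7-N5 forms, and C7-C9 breaks: the benzene ring passes from C9 to N5. N5-O6 breaks, and C8-O2 breaks. Both of these lie in the five-membered ring, which opens into two fragments. C8, O6 and the carbonyl oxygen on C8 leave as carbon dioxide, `O=[C:8]=[O:6]`, and O6-C8 rises to a double bond. C9, N5 and O2 stay on the benzene ring as the isocyanate group of `COC(=O)c1cc[c:7]([N:5]=[C:9]=[O:2])cc1`, and C9-O2 rises to a double bond. C9 then carries two double bonds, one to N5 and one to O2, and no other group. In the product, C7 carries nitrogen where it carried carbon in the reactant, and its two neighbours and the ester group opposite stay as drawn.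

Energies are electronic, at B3LYP-D3(BJ)/def2-SVP in the gas phase, counted from the minimum at the reactant end of the path; how far a bond has come means the share made of its change in Wiberg bond order between the path's two ends. The barrier comes to 42.6 kcal/mol, the reaction energy to -46.9 kcal/mol. The saddle point in numbers: C7-N5 2.16 Å (bond order 0.16), C7-C9 1.53 Å (bond order 0.85), N5-O6 1.93 Å (bond order 0.35) and C8-O2 2.15 Å (bond order 0.19). The 239 steps of its class, computed alike, have a median of 45% for how far the four forming and breaking bonds have come at the saddle point, and eight of ten lie between 44% and 46%; here it is 45% on the mean: this step lies at that median. Halved at the median of their reaction energies, -46.1 kcal/mol, these steps show a median of 45% at the saddle points of the more downhill half and of 45% in the other half: within a point of each other: in this class the two halves do not part; this step is of the more downhill half. Three classes computed alike, in the order of their median reaction energies, each with that median and with the median of how far the bonds have come at its saddle points: this step's class, 239 steps: -46.1 kcal/mol, 45%; a 1,4-shift of a hydrogen from the syn alkyl group of a carbonyl oxide to its end oxygen, 39 steps: -17.0 kcal/mol, 43%; a [2+2] cycloreversion of a beta-lactam to an alkene and an isocyanate, 36 steps: +13.8 kcal/mol, 66%. Eight of ten or more of the steps of this step's class keep within one point of its median; allow for as much on a next step of the class.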